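`C=[C:6](C/[N:3]=[CH:4]\N)[NH:8]C`

Three groups sit on C6 in the step `C=[C:6](C/[N:3]=[CH:4]\N)[NH:8]C>>C=[C:6]1C[N:3]1[CH:4](N)[NH:8]C`: a terminal methylene held by a double bond, a methylene link to N3, and the nitrogen N8, which carries one hydrogen and a methyl group. Steps of two public data sets, computed anew, with the same pattern of forming, breaking and order-changing bonds between the same elements make up its class. At the other end of the link, N3 has a double bond to C4 and bears no hydrogen. C4 carries one hydrogen and an unsubstituted amino group, so N3, C4 and that amino nitrogen make up an amidine unit. The reactant `C=[C:6](C/[N:3]=[CH:4]\N)[NH:8]C` is an open chain with two unsaturated sites, the carbon-carbon double bond at C6 and the carbon-nitrogen double bond at N3, and the single methylene link separates them. It holds no ring and no formal charge.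

The reacting atoms are N8, C4, N3 and C6. Two bonds form and one breaks: N8-C4 forms, C6-N3 forms, and N8-C6 breaks. C4-N3 drops to a single bond. The methylamino nitrogen N8 leaves C6 for C4, and N3 takes its place on C6. N8 keeps its hydrogen and its methyl group, and no hydrogen changes its atom anywhere in the drawing, so reactant and product are isomers. At the saddle point the reacting atoms form a ring of four atoms. The product `C=[C:6]1C[N:3]1[CH:4](N)[NH:8]C` holds a new three-membered ring of C6, the former link carbon and N3, with the terminal methylene double-bonded to C6 outside that ring. N3 now bears C4 as its third neighbour, and C4 bears three nitrogens and one hydrogen.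

Geometries from B3LYP-D3(BJ)/def2-SVP; on them electronic energies in the gas phase, barriers from the minimum at the reactant end of the path. -0.9 kcal/mol: by so much this step's barrier moves from M06-2X/def2-TZVP, 85.9 kcal/mol, to ωB97M-V/def2-TZVP, 85.0 kcal/mol. The 101 steps of its class computed alike show -0.8 kcal/mol in the median for that change, eight of ten between -1.9 kcal/mol and +0.4 kcal/mol: this step lies inside that span. What to allow for on a next step of this class computed alike: 1.2 kcal/mol around the barrier at M06-2X/def2-TZVP with the class's median added, as in eight of ten or more of these steps. This step's own sum, 85.1 kcal/mol, misses its barrier at ωB97M-V/def2-TZVP by 0.1 kcal/mol: within the allowance; without the median added the miss is 0.9 kcal/mol; this step is itself among the 101 steps counted.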